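`CC[N:4]1CCCC1.CO[CH2:8][Br:9]`

Notes to self on one step, so that later I can rebuild it from the drawing alone. The amine holds a saturated ring of five atoms, four carbons and one nitrogen. N4 is that ring's nitrogen, and it also carries an ethyl group, so it has three carbon neighbours and no hydrogen. C8 is a methylene carbon with the oxygen of a methoxy group on one side and Br9 on the other. Written out, the step is `CC[N:4]1CCCC1.CO[CH2:8][Br:9]>>CC[N+:4]1([CH2:8]OC)CCCC1.[Br-:9]`. The step drawn here, read from left to right, is a Menshutkin reaction (an amine with an alkyl halide).

Reading across the arrow: two bonds are on the list, N4-C8 forms and C8-Br9 breaks. Both run through C8, the one atom that appears in each. On the left N4 and C8 sit in separate molecules, and Br9 is bonded to C8. On the right N4 has four carbon neighbours and a formal positive charge, and Br9 stands alone as bromide with a formal negative charge. The net charge stays zero across the arrow: neutral partners on the left, a cation and an anion on the right. C8 keeps its oxygen, the ring stays closed, and the ethyl group stays on N4. So the whole change is confined to three atoms: N4, C8 and Br9.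

Before any numbers, the conventions: what follows is electronic energy at B3LYP-D3(BJ)/ma-def2-SVP (with p functions on hydrogen) in a conductor-like polarizable continuum model of acetonitrile wherever nothing else is named, with each barrier counted from the complex of the two partners; the geometries were optimised in that medium too. By bond order is meant the Wiberg bond order in the IAO basis, by charge the IAO charge.

The atoms to watch are N4, C8 and Br9. At 2% of the stretch of the path in which the bonds change the electronic energy at B3LYP-D3(BJ)/ma-def2-SVP (with p functions on hydrogen) in a conductor-like polarizable continuum model of acetonitrile is 2.1 kcal/mol above the complex of the two partners, with N4-C8 at 2.89 Å (bond order 0.04), C8-Br9 at 2.18 Å (0.72).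

Where does the transition state lie on that stretch? The transition state comes at 26% of the stretch of the path in which the bonds change. Is it early or late? Judged by how far the bond changes have come, the transition state is early. How high does it stand? The climb to it is a barrier in electronic energy above the complex of the two partners at B3LYP-D3(BJ)/ma-def2-SVP (with p functions on hydrogen) in a conductor-like polarizable continuum model of acetonitrile that comes to 3.6 kcal/mol. Alongside it stands a barrier in electronic energy above the complex of the two partners at ωB97M-V/def2-TZVP//B3LYP-D3(BJ)/ma-def2-SVP (with p functions on hydrogen) in a conductor-like polarizable continuum model of acetonitrile that comes to 6.0 kcal/mol.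

At that saddle point, which has come further, N4-C8 or C8-Br9? At the transition state, N4-C8 is less advanced than C8-Br9.

Now the whole path: do the two bonds change together, or one after the other? Along the path C8-Br9 changes before N4-C8. Where does each bond reach the midpoint of its change? C8-Br9 reaches half of its change at 30% of the stretch of the path in which the bonds change, and N4-C8 reaches half of its change at 64% of that stretch. As for the profile, the path runs in two stages through a single transition state, with no minimum between them.

Back to N4-C8 and C8-Br9 once more. At 97% of the stretch of the path in which the bonds change the electronic energy at B3LYP-D3(BJ)/ma-def2-SVP (with p functions on hydrogen) in a conductor-like polarizable continuum model of acetonitrile is 17.3 kcal/mol below the complex of the two partners, with N4-C8 at 1.66 Å (bond order 0.80), C8-Br9 at 3.23 Å (0.02). At 97% of that stretch the path is not yet at its end: the energy there lies 7.7 kcal/mol above the minimum at the product end of the path. The calculation gives a -25.0 kcal/mol reaction energy in electronic energy between the minima at the two ends of the path at B3LYP-D3(BJ)/ma-def2-SVP (with p functions on hydrogen) in a conductor-like polarizable continuum model of acetonitrile.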